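Start with what is drawn. In the pyrone `COC(=O)[c:7]1[cH:4][cH:8][cH:9]oc1=O`, C7 carries the methyl ester and sits next to the lactone carbonyl, while C9 carries one hydrogen and is bonded to the ring oxygen. C4 and C8 lie between those two carbons. In the partner `[CH2:6]=[CH:1]c1ccco1`, C1 is the vinyl carbon bonded to the furan ring and C6 is the terminal methylene. The reaction as drawn is `COC(=O)[c:7]1c(=O)o[cH:9][cH:8][cH:4]1.c1coc([CH:1]=[CH2:6])c1>>COC(=O)[C@@:7]12C(=O)O[C@@H:9]([CH:8]=[CH:4]1)[C@H:1](c1ccco1)[CH2:6]2`. As drawn, from left to right, this step is a Diels-Alder reaction of a 2-pyrone with an alkene. The bonds that form are C7-C6 and C9-C1. C6-C1 drops to a single bond and C4-C8 rises to a double bond.

The forecaster reasoned, mistakenly, that the ester and the lactone carbonyl would make C7 the most electron-poor end of the pyrone; acceptors on C7 in fact make the far end, C9, the electrophilic one. On the same mistaken view of the two ends, it reasoned that the ring oxygen would make C9 less electrophilic. The forecaster thought the furan ring would polarise the vinyl group, with C6 as the nucleophilic end. From that supposed pairing one would expect C7-C6 to change before C9-C1. The gap should still be small enough that C9-C1 would need no intermediate, and the forecaster expected one stage. The forecaster argued that the match between the partners would lower the barrier. It argued that disrupting the stabilisation of the pyrone ring and the conjugation of the vinyl group would raise it. These two effects should set the height of the barrier. The forecaster expected forming bonds of intermediate length at the saddle, which would place the transition state centrally.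

Now to the calculation. The level is B3LYP-D3(BJ)/def2-SVP in the gas phase and the energies are given in electronic energy, unless something else is named; a barrier is counted from the complex of the two partners. Bond orders are Wiberg bond orders in the IAO basis and charges are IAO charges.

Watch C7-C6 and C9-C1 on the climb: at 2% of the stretch of the path in which the bonds change the electronic energy at B3LYP-D3(BJ)/def2-SVP in the gas phase is 11.3 kcal/mol above the complex of the two partners, with C7-C6 at 2.63 Å (bond order 0.06), C9-C1 at 2.72 Å (0.04).

Where does the transition state lie? The transition state comes at 51% of the stretch of the path in which the bonds change. The blind forecast that the transition state would be central holds: the two forming bonds have made 42% of their change in bond order at the transition state, on average: by that measure (under 40% early, over 60% late) it is central; where it lies on the way, in per cent of the stretch, is another measure.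

As for the height of the saddle, the calculation gives a barrier in electronic energy above the complex of the two partners at ωB97M-V/def2-TZVP//B3LYP-D3(BJ)/def2-SVP in the gas phase that comes to 26.8 kcal/mol. The optimised path itself has a barrier in electronic energy above the complex of the two partners at B3LYP-D3(BJ)/def2-SVP in the gas phase that comes to 24.8 kcal/mol. The blind forecast of 18.0 kcal/mol for the barrier in electronic energy above the complex of the two partners at B3LYP-D3(BJ)/def2-SVP in the gas phase was 6.8 kcal/mol too low.

Do C7-C6 and C9-C1 change one after the other, or side by side? The blind forecast that C7-C6 would change before C9-C1 along the path does not hold: along the path C7-C6 and C9-C1 change together. Taking each bond on its own, C7-C6 reaches half of its change at 54% of the stretch of the path in which the bonds change, and C9-C1 reaches half of its change at 58% of that stretch.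

The blind forecast that the path would run in one stage holds: the path has a single stage.

Past the saddle, look again at C7-C6 and C9-C1: at 73% of the stretch of the path in which the bonds change the electronic energy at B3LYP-D3(BJ)/def2-SVP in the gas phase is 16.7 kcal/mol above the complex of the two partners, with C7-C6 at 1.91 Å (bond order 0.72), C9-C1 at 1.97 Å (0.66). At 73% of that stretch the path is not yet at its end: the energy there lies 29.1 kcal/mol above the minimum at the product end of the path. The step shows a reaction energy in electronic energy between the minima at the two ends of the path at B3LYP-D3(BJ)/def2-SVP in the gas phase that comes to -12.4 kcal/mol. With the geometries unchanged, a better level, ωB97M-V/def2-TZVP, gives this step a reaction energy of -21.8 kcal/mol.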